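Let us put the step on the board and read it slowly: `[CH2:1]=[NH+:2][CH2-:3].C[CH:5]=[CH2:6]>>C[C@H:5]1[CH2:3][NH:2][CH2:1][CH2:6]1`. On the left stands a chain of three heavy atoms, C1, N2 and C3. C1 is a methylene end, joined to N2 by a double bond. N2 stands in the middle and carries one hydrogen and the formal positive charge. C3 is the other methylene end, joined to N2 by a single bond, and it carries the formal negative charge. Next to this chain we draw the alkene. C5 bears the methyl group and one hydrogen, C6 is a methylene end, and the two are joined by a double bond.

As drawn, from left to right, this step is a 1,3-dipolar cycloaddition of an azomethine ylide to an alkene.

Now we compare the two sides of the arrow. Two bonds form, C1-C6 and C3-C5. Walking round the drawn product we meet C5, C3, N2, C1 and C6, a ring of five atoms, and the methyl group stays on C5. C1-N2 drops to a single bond, and C6-C5 drops to a single bond. On the right, N2 keeps its hydrogen and both formal charges are gone. The transition state we follow is the exo one.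

The drawing stops there, and we turn to the calculation. For all that comes, energies are given in electronic energy at B3LYP-D3(BJ)/def2-SVP in the gas phase and a barrier is counted from the complex of the two partners, unless something else is named. We also fix one term: the bond orders are of Wiberg's kind, in the IAO basis.

Let us keep our eyes on C1-C6 and C3-C5, the two bonds that form. 26% into the stretch of the path in which the bonds change, the electronic energy at B3LYP-D3(BJ)/def2-SVP in the gas phase stands at 2.8 kcal/mol above the complex of the two partners; C1-C6 is 2.54 Å long (bond order 0.21), C3-C5 is 2.56 Å long (0.20).

Where does the transition state lie? The transition state comes at 31% of the stretch of the path in which the bonds change.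

How high does it stand? The calculation gives a barrier of 2.9 kcal/mol at B3LYP-D3(BJ)/def2-SVP in the gas phase, in electronic energy, above the complex of the two partners. Beside that we place a barrier of 4.1 kcal/mol at ωB97M-V/def2-TZVP//B3LYP-D3(BJ)/def2-SVP in the gas phase, in electronic energy, above the complex of the two partners.

Which of C1-C6 and C3-C5 has come further at that saddle point? C1-C6 and C3-C5 are about equally far along at the transition state.

And do the two bonds change one after the other along the path, or in the same stretch? Along the path C1-C6 and C3-C5 change together. As for its form, the path has a single stage.

Now we return to the same atoms, C1 and C6, C3 and C5. 77% into the stretch of the path in which the bonds change, the electronic energy at B3LYP-D3(BJ)/def2-SVP in the gas phase stands at 24.8 kcal/mol below the complex of the two partners; C1-C6 is 1.93 Å long (bond order 0.82), C3-C5 is 1.97 Å long (0.79). From the point at 77% of that stretch the energy has 37.1 kcal/mol yet to fall to the minimum at the product end of the path. The step has a -61.9 kcal/mol reaction energy at B3LYP-D3(BJ)/def2-SVP in the gas phase, in electronic energy, between the minima at the two ends of the path.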